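What happens to the atoms when this sulfine meets this alkyne, and what can I say about the reaction energy of the step?

Start from the drawing, `C1CC1[C:8](C1CC1)=[S+:7][O-:3].FC(F)(F)[C:9]#[C:5]C(F)(F)F>>FC(F)(F)[C:9]1=[C:5](C(F)(F)F)[O:3][S:7][C:8]1(C1CC1)C1CC1`: C8 carries two cyclopropyl groups, and C9 and C5 each carry a trifluoromethyl group. As drawn, from left to right, this step is a 1,3-dipolar cycloaddition of a sulfine (a thiocarbonyl oxide) to an alkyne.

On the left stand two separate molecules. The sulfine is neutral overall but is drawn with charges: a positive charge on S7 and a negative charge on O3, with C8 doubly bonded to S7 and O3 singly bonded to S7. The three-atom chain C8, S7, O3 is the part of it that reacts. The alkyne is an uncharged molecule with a triple bond between C9 and C5. Its two ends are alike as drawn, so either end can take O3 and the same product results.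

On the right stands one molecule, an uncharged five-membered ring of O3, S7, C8, C9 and C5. Two bonds are new there: C8-C9 forms between the carbon of the sulfine and one alkyne carbon, and O3-C5 forms between the oxygen of the sulfine and the other alkyne carbon. C8-S7 drops to a single bond. C9-C5 is drawn as a double bond on the product side, the one double bond of the ring. No bond is gone from the drawing outright. The formal charges on S7 and O3 are absent from the product.

In this class two molecules become one; for both reaction energies the reactant side's energy is taken off the product side's: a difference between the separate, relaxed molecules of the two sides; everything here is at B3LYP-D3(BJ)/def2-SVP in the gas phase, the geometries and harmonic frequencies too. This step's reaction energy: -65.4 kcal/mol in electronic energy, -62.3 kcal/mol with zero-point energy; the correction is +3.1 kcal/mol. Zero-point energy is what vibrations hold even at absolute zero; one molecule made from two has more vibrations than the two had together. Taking every class together, over 22,029 computed steps in which two molecules become one, none larger than 28 non-hydrogen atoms, the middle one of the corrections is +4.5 kcal/mol; four in five stay between +3.4 kcal/mol and +5.6 kcal/mol; for a similar step of a class not counted here: add 4.5 kcal/mol to its electronic reaction energy; margin 1.1 kcal/mol. That count is mostly of cycloadditions, though, and a whole class of any kind can lie outside its margin. +4.3 kcal/mol is the median correction of 679 counted steps of this one class; four in five of them lie from +3.8 kcal/mol to +4.8 kcal/mol; this step lies under that range. For a further step of the class: add 4.3 kcal/mol to its electronic reaction energy to obtain the one with zero-point energy; margin 0.5 kcal/mol, that range's farthest reach from its median; the two margins come from how far the corrections scatter; the error of the level itself is in neither. On this step the coarser rule gives -60.9 kcal/mol against -62.3 kcal/mol computed: 1.4 kcal/mol apart, outside the coarser rule's margin of 1.1 kcal/mol. By the class's median, -65.4 kcal/mol plus 4.3 kcal/mol, the estimate for this step is -61.1 kcal/mol: a gap of 1.2 kcal/mol to the computed -62.3 kcal/mol, outside the class's margin of 0.5 kcal/mol; on this step the class's rule is the closer of the two. The def2-SVP basis is too small for the bonds of oxidised sulfur. B3LYP-D3(BJ)/def2-SVP puts this step's electronic reaction energy too low: on the same geometries ωB97M-V/def2-TZVP gives -54.9 kcal/mol.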